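I start from what the forecaster could see. It saw the two structures, the list of bonds that change, the level and the medium. It saw no energy, no length, no bond order. I put myself in the same seat.

The reactant is `[H]/[N:8]=[C:7]1/[CH:6]2[C:5]1(N)[CH:3]2C`. I read it slowly. C5 is bonded to C7, to C6 and to C3, and it carries the amino group. C6 is bonded to C7, to C5 and to C3. So C5 and C6 are shared by two fused rings of three atoms each. C7 sits in one of them and holds the double bond to N8. C3 sits in the other ring and bears the methyl group.

The product is `C/[CH:3]=[C:5](/N)[CH:6]=[C:7]=[NH:8]`. It is an open chain. Two ring bonds must go. C5-C7 breaks. C6-C3 breaks. C5-C3 rises to a double bond, and so does C6-C7. The reacting carbons make a ring of four atoms at the saddle point.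

Now the forecaster's line of thought. The forecaster reasoned that the amino group on C5 would support whatever deficiency develops there as C5-C7 stretches. It reasoned that the imine nitrogen next to C7 would take up density at the other end of that same bond. C5-C7 should therefore be the more stretched of the two breaking bonds at the saddle point. C6-C3 was expected to trail, with the methyl group on C3 thought to give only mild help. On the barrier, the forecaster argued that cutting two bonds at once with the needed orbital rotation should be costly. It thought that the two nitrogen groups would bring that cost down. On the position, the forecaster reasoned that the energy release should pull the saddle point toward the reactant. It reasoned also that two bonds would still have to be stretched, and it concluded that the saddle point should be central.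

Now I turn to the geometry.

I take C5-C7 as my reference bond. The calculation gives C5-C7 measuring 1.46 Å at the reactant end of the path. At the saddle point it gives C5-C7 measuring 1.61 Å at the transition state. On this distance: the forecast of 2.15 Å for C5-C7 was 0.54 Å too long.

Then the other ring bond. The calculation gives C6-C3 measuring 1.50 Å at the reactant end of the path. The saddle point has C6-C3 measuring 2.20 Å at the transition state. On this distance: the forecast of 1.95 Å for C6-C3 was 0.25 Å too short.

Which of the two has moved further? A word on terms: by bond order is meant the Wiberg bond order in the IAO basis, by charge the IAO charge, at B3LYP-D3(BJ)/def2-SVP. By that count, C5-C7 has made 30% of its change in bond order at the transition state, and C6-C3 has made 58% of its change in bond order. As for the sequence, along the path C6-C3 changes before C5-C7. The forecast that C5-C7 would be the more stretched bond, with C6-C3 trailing, does not hold. The calculation also gives a synchronicity of 0.69 at the transition state, and the path has a single stage.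

What about the bonds that stay? The calculation gives a C5-C3 bond order of 1.26 at the transition state and a C6-C7 bond order of 1.36. These are the two bonds drawn double in the product.

Does charge build up anywhere? I look at C6, the atom that lets go of C3. The calculation gives a charge of -0.16 e on C6 at the reactant end of the path and a charge of -0.26 e on C6 at the transition state.

Now where the saddle point stands along the path. By the calculation, on average the two breaking bonds stand at 44% of their change in bond order. On the position: the blind forecast that the transition state would be central holds: the transition state is central.

Energies come at the end. The convention: unless something else is named, an energy here is an electronic energy at ωB97M-V/def2-TZVP on geometries from B3LYP-D3(BJ)/def2-SVP in the gas phase, and a barrier is counted from the minimum at the reactant end of the path. For the whole step the calculation gives a -21.8 kcal/mol reaction energy in electronic energy between the minima at the two ends of the path at ωB97M-V/def2-TZVP//B3LYP-D3(BJ)/def2-SVP in the gas phase. How high is the climb? The calculation gives a barrier of 42.9 kcal/mol in electronic energy above the minimum at the reactant end of the path at ωB97M-V/def2-TZVP//B3LYP-D3(BJ)/def2-SVP in the gas phase. On the height: the blind forecast of 28.0 kcal/mol for the barrier in electronic energy above the minimum at the reactant end of the path at ωB97M-V/def2-TZVP//B3LYP-D3(BJ)/def2-SVP in the gas phase was 14.9 kcal/mol too low.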